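Here is what we have on the board this morning: `O[C:8](NC[N:3]([NH2:9])[CH3:10])=[O:7]>>O[C:8](NC[N:3]=[CH2:10])([OH:7])[NH2:9]` is the first reaction, and `N#[C:11][CH2:4]/[C:13](N)=[CH:1]/N>>N#[C:11][CH:1](N)[C:13](N)=[CH2:4]` is the second reaction. Let us take both drawings atom by atom, and start with the first reaction.

What goes in is one neutral molecule, and we can read it along its chain. At one end stands a carbamic acid group: C8 carries a hydroxyl group, a double bond to O7 and a nitrogen that bears one hydrogen. That nitrogen is bonded to a methylene carbon, and the methylene carbon is bonded to N3. N3 has three neighbours: the methylene carbon, the amino nitrogen N9 and the methyl carbon C10. So N3 and N9 make up a hydrazine unit inside the chain, and H10 is one of the three hydrogens on C10. We see no ring anywhere in the molecule as drawn.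

Which bonds change? N9 sits on N3 on the left and on C8 on the right, so N3-N9 breaks and C8-N9 forms. H10 sits on C10 on the left and on O7 on the right, so C10-H10 breaks and O7-H10 forms. Two bonds form, then, and two break. Two other bonds change their order in the drawing: C8-O7 drops to a single bond, and C10-N3 rises to a double bond. Now we trace the reacting atoms with a finger: C8, N9, N3, C10, H10, O7, and back to C8. At the transition state they form a ring of six atoms.

What stands at the end that was absent at the start? The right-hand side has a carbon-nitrogen double bond, with C10 now a methylene end on N3. It also has a new kind of centre at C8: four single bonds, to the original hydroxyl group, to O7 with the former H10 on it, to the amino group N9, and to the chain nitrogen. The carbonyl group and the hydrazine unit are both gone. One molecule goes in and one molecule comes out, and it holds the same atoms.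

Each barrier is counted from the minimum at the reactant end of the path; all stand at ωB97M-V/def2-TZVP on geometries from B3LYP-D3(BJ)/def2-SVP in the gas phase. A frequency calculation at B3LYP-D3(BJ)/def2-SVP gives the zero-point and thermal terms; the temperature is 298.15 K. From electronic energy to free energy, the first reaction's barrier in kcal/mol reads 79.8 (electronic energy), 76.1 (zero-point energy added), 74.9 (enthalpy), 78.2 (free energy, harmonic, 1 atm), 77.7 (free energy, low modes after Grimme, 1 M).

Now we turn to the second reaction, and again we start from the left. One neutral molecule goes in here too, with different groups on it. A cyano group, C11 with its triple bond to nitrogen, sits on the methylene carbon C4. C4 is joined to C13, and C13 carries an amino group and a double bond to C1. C1 carries another amino group and one hydrogen. So we are looking at an alkene with an amino group on each of its two carbons and a cyanomethyl arm on C13, and again the drawing has no ring.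

Which bonds change here? C11 sits on C4 on the left and on C1 on the right, so C4-C11 breaks and C1-C11 forms. One bond forms, then, and one breaks. Two other bonds change their order: C4-C13 rises to a double bond, and C13-C1 drops to a single bond. The double bond has stepped along the three-carbon unit C4, C13, C1, and the cyano group has crossed that same unit from one end to the other. Tracing the reacting atoms again, we go C1, C11, C4, C13, and back to C1. At the transition state they form a ring of four atoms.

And the hydrogens? Each of them keeps its neighbour: the two on C4, the one on C1 and those of the two amino groups stand on the same atoms left and right. What is new at the end is a methylene end at C4, doubly bonded to C13, and a saturated C1 that carries an amino group, the cyano group, one hydrogen and C13. The amino group on C13 stays in place, and the triple bond of the cyano group is drawn alike on both sides.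

The barrier of the second reaction, kind by kind, in kcal/mol: 75.4 (electronic energy), 73.8 (with zero-point energy), 73.1 (enthalpy), 75.3 (free energy, harmonic, 1 atm), 74.9 (free energy, low modes after Grimme, 1 M).

Both drawings have one molecule on the left and one molecule on the right. A move of the standard state from 1 atm to 1 M changes neither free-energy barrier: one species goes in and one saddle point comes out in each reaction. The low modes' treatment after Grimme moves the first reaction's barrier by -0.5 and the second's by -0.4 kcal/mol in the last step, apart from the standard state.

Let us now lay the two drawings next to each other and read them again. Each molecule is neutral, neither holds a ring as drawn, and each carries an amino group. The first reaction's molecule has eight heavy atoms, three carbons, three nitrogens and two oxygens; the second reaction's has seven, four carbons and three nitrogens. Each reaction turns one drawn double bond into a single bond and one drawn single bond into a double bond, and each moves a group from one atom to another: the amino nitrogen in the first reaction, the cyano carbon in the second reaction. The bonds involved are of different kinds. In the first reaction a nitrogen-nitrogen bond is lost and a carbon-nitrogen bond is made, and the double bond passes from a carbon-oxygen pair to a carbon-nitrogen pair. In the second reaction a carbon-carbon bond is lost and a carbon-carbon bond is made, and the double bond stays between carbons.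

With both reactions side by side on the board, in the first reaction a hydrogen is among the atoms whose bonds form or break, in the second reaction none is; both start from one molecule and end as one; the two are paired because their electronic barriers lie within 5.0 kcal/mol, their heavy atoms within three, they share no molecule and are not of one class. In electronic energy the first reaction's barrier is the higher by 4.4 kcal/mol, in free energy (low modes after Grimme, 1 M) by 2.8 kcal/mol: the gap has shrunk by 1.6 kcal/mol. Zero-point energy gives -2.1, the step to enthalpy -0.5, the step to free energy +1.1 and the last step -0.1 kcal/mol to the first reaction's barrier less the second's: in sum -1.6 kcal/mol, from +4.4 kcal/mol in electronic energy to +2.8 kcal/mol in free energy (low modes after Grimme, 1 M); a plus raises the first reaction's barrier against the second's. No other step moves the gap as far as zero-point energy does; that step leads in 74 of every 100 pairs of this kind (a hydrogen at the changing bonds in one reaction alone; both from one molecule to one) drawn as this one is, computed alike, in which one step leads at all; what zero-point energy gives, the step to free energy takes back in part. Zero-point energy shifts the first reaction's barrier by -3.7 and the second reaction's by -1.6 kcal/mol; 2.1 kcal/mol lies between the two steps, and the lower one is the first reaction's.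

The bond C10-H10 sits in the methyl group on N3, at the other end of the chain from C8. In the calculation, above 2,500 cm-1 the first reaction has nine modes in the reactant and eight at the saddle point, the second seven and seven; in both the first count equals the number of bonds to hydrogen atoms; in the first reaction one bond to hydrogen breaks, C10-H10, and one such mode is missing at the saddle point; in the second reaction none breaks and none is missing. Every drawn bond to hydrogen has its stretch, and beside the stretches stands everything else: the modes above 2,500 cm-1 move the first reaction's barrier by -4.2 and the second's by -0.2 kcal/mol: the first reaction's part is the lower by 4.0 kcal/mol; all other modes together move the first's by +0.5 and the second's by -1.4 kcal/mol. Our pair has a hydrogen travelling from carbon to oxygen in the first reaction and a cyano group travelling between carbons in the second reaction, and the zero-point step is the lower where a hydrogen is among the atoms whose bonds form or break, as in 79 of 100 pairs of this kind; here every pair of the kind is counted, whichever step leads, and only the two zero-point steps are compared. Stretches of bonds to hydrogen make up the modes above 2,500 cm-1; the first reaction's saddle point has one such stretch fewer than the reactant, that of the bond to hydrogen that breaks, and that stretch's zero-point energy comes off the barrier; of the 4.0 kcal/mol that the modes above 2,500 cm-1 put between the two zero-point steps, all other modes together take back 1.9 kcal/mol.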